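Student: How high is the barrier when `O=CO` and `[H]/N=C(/C)N` swap partners in a single four-atom ring, and what does the saddle point look like?

Tutor: Let me begin with somebody who saw only the drawn structures. The forecaster thought at once of a four-centre exchange with no proton moving along. It reasoned that the four reacting atoms would have to sit close to one another with poor orbital alignment, and it expected a costly climb from that. The forecaster argued that the bond from the amidine carbon to the amino nitrogen would resist stretching, since it shares in the conjugation with the imine nitrogen. The forecaster judged that the hydroxyl group on the formyl carbon would make that carbon a reluctant target for a neutral nitrogen. The product was expected to lie above the reactants, so the forecaster concluded that the transition state should be late. For the two new bonds, the forecaster reasoned that the carbonyl oxygen would be a weak nucleophile toward the amidine carbon, so that this contact should still be long. The forecaster thought that nitrogen would add to the carbonyl carbon more readily, so it expected that contact to be the shorter of the two.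

Now the structures themselves. In `O[CH:8]=[O:1].[H]/N=[C:4](/C)[NH2:6]>>[H]/N=[C:4](/C)[O:1][CH:8](O)[NH2:6]` the amino nitrogen N6 moves from C4 to C8, and the oxygen O1 takes its place on C4. N6-C8 forms, C4-O1 forms, and C4-N6 breaks. C8-O1 drops to a single bond. The reacting atoms O1, C4, N6 and C8 make a ring of four atoms at the transition state. To fix the names, partner A is `[O:1]=[CH:8]O`, which bears O1 and C8, and partner B is `[H]/N=[C:4](/C)[NH2:6]`, which bears C4 and N6.

Take the geometry before anything else. The optimised saddle point has an N6-C8 distance of 1.53 Å at the transition state, against an N6-C8 distance of 1.43 Å at the product end of the path. On this contact, the blind forecast of 1.75 Å for N6-C8 at the transition state is 0.22 Å longer than the calculated value. The oxygen's new bond comes next: the same structure shows a C4-O1 distance of 1.91 Å, and the path ends with a C4-O1 distance of 1.39 Å at the product end of the path. The blind forecast of 1.85 Å for C4-O1 at the transition state is 0.06 Å shorter than the calculated value and counts as a hit. The bond that has to give way shows a C4-N6 distance of 1.76 Å, having started from a C4-N6 distance of 1.39 Å at the reactant end of the path.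

How far has each bond come? A word on terms: by bond order is meant the Wiberg bond order in the IAO basis, by charge the IAO charge, at B3LYP-D3(BJ)/def2-SVP. Counted that way, N6-C8 stands at 82% of its change in bond order at the transition state, while C4-O1 stands at 37% of its change in bond order. For the breaking bond, C4-N6 stands at 49% of its change in bond order. Across the set, on average the three forming and breaking bonds stand at 56% of their change in bond order. As to where the saddle point lies on the path, the blind forecast that the transition state would be late does not hold: the saddle point is central. The calculation also finds that the path runs in one stage, with a synchronicity of 0.77 at the transition state.

Which way does charge move between the two molecules? Looking at the frontier orbitals, the gap from the HOMO of partner A to the LUMO of partner B at B3LYP-D3(BJ)/def2-SVP, 9.0 eV, is larger than the gap from the HOMO of partner B to the LUMO of partner A at B3LYP-D3(BJ)/def2-SVP, 6.3 eV. At the saddle point partner B has given up 0.33 e of charge at the transition state.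

Then the energy, which was your question. The convention is this: what follows is electronic energy at ωB97M-V/def2-TZVP on geometries from B3LYP-D3(BJ)/def2-SVP in the gas phase wherever nothing else is named, with each barrier counted from the separated molecules. A split of the climb into parts is available at the level of the geometry, where the 37.2 kcal/mol of electronic energy to distort partner A, the 43.2 kcal/mol of electronic energy to distort partner B and the electronic interaction energy of -31.9 kcal/mol between them add up to the barrier of 48.5 kcal/mol in electronic energy above the separated molecules at B3LYP-D3(BJ)/def2-SVP in the gas phase. The value to set against the estimate is a 50.5 kcal/mol barrier in electronic energy above the separated molecules at ωB97M-V/def2-TZVP//B3LYP-D3(BJ)/def2-SVP in the gas phase. For that height, the blind forecast of 58.0 kcal/mol for the barrier in electronic energy above the separated molecules at ωB97M-V/def2-TZVP//B3LYP-D3(BJ)/def2-SVP in the gas phase lies 7.5 kcal/mol over the calculated value.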